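Take the drawing in front of you and look at what sits on each atom that reacts: `Brc1ccc(-c2ccc([C:9]3=[CH:8][C:10](=[O:5])[C:4](=[O:7])[O:3]3)cc2)cc1>>Brc1ccc(-c2ccc([C:9]([CH:8]=[C:10]=[O:5])=[O:3])cc2)cc1.[C-:4]#[O+:7]`. The step drawn here, read from left to right, is a loss of carbon monoxide from a furan-2,3-dione to an alpha-oxoketene.

What do you find in the reactant? You find a five-membered ring with one oxygen, O3, and four carbons, C4, C10, C8 and C9. O3 links C4 to C9. C4 carries the carbonyl oxygen O7, and its neighbour C10 carries the carbonyl oxygen O5, so the ring holds two carbonyl groups on adjacent carbons. C8 bears one hydrogen and is joined to C9 by a double bond. And what sits on C9? A benzene ring sits there, linked at its para position to a second benzene ring, which carries bromine para to that link. Call this the biaryl group.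

Which bonds have to change? Two bonds break, O3-C4 and C4-C10, and both of them belong to C4. The ring is open, and C4 departs with O7 still attached. C4-O7 rises to a triple bond, and this fragment is carbon monoxide, `[C-:4]#[O+:7]`, drawn with a formal negative charge on C4 and a formal positive charge on O7.

What is new in the other product, `[O:5]=[C:10]=[CH:8][C:9](=[O:3])c1ccc(-c2ccc(Br)cc2)cc1`? O3-C9 rises to a double bond, so C9 is now a ketone carbon bearing the biaryl group. C8-C9 drops to a single bond and C10-C8 rises to a double bond, so C8, with its hydrogen, links that ketone to a ketene end, C10 with O5. The two benzene rings and the bromine appear unchanged in the drawing.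

In this class one molecule passes through the saddle point; level, geometries and harmonic frequencies: B3LYP-D3(BJ)/def2-SVP, gas phase; both barriers count from the reactant at its lowest located minimum. Zero-point energy is what a molecule's vibrations keep at absolute zero; a barrier takes in its change from starting point to saddle point. This reaction's barrier: 28.6 kcal/mol in electronic energy, 25.8 kcal/mol with zero-point energy; the correction is -2.8 kcal/mol. Over 313 counted reactions of the class: a median of -2.8 kcal/mol, -3.0 kcal/mol to -2.5 kcal/mol for four in five. A margin of 0.3 kcal/mol around the electronic barrier less 2.8 kcal/mol took in at least four in five of these reactions: keep it for a further reaction. Here: 28.6 kcal/mol less 2.8 kcal/mol leaves 25.8 kcal/mol, against 25.8 kcal/mol computed: 0.0 kcal/mol apart, inside the margin.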